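In `C=[C:6](C)[N:3]=[C:4]=[O:1]>>C=[C:6](C)[O:1][C:4]#[N:3]`, C6-O1 forms and C6-N3 breaks. C6 keeps its methyl group and its methylene end throughout; what changes is the atom attached to it at the third position. N3-C4 is drawn as a double bond on the left and as a triple bond on the right, and C4-O1 drops to a single bond. N3 and O1 both stay attached to C4, so the chain of three atoms remains whole and only its point of attachment passes from one end to the other. At the saddle point the reacting atoms C6, N3, C4 and O1 form a ring of four atoms.

The saddle point and the minima on both sides were optimised at B3LYP-D3(BJ)/def2-SVP in the gas phase; each further level is a single point on those structures. How high is the barrier to this migration, and how far does that number differ from one level to the next? What do the various levels give for the energy between the two ends of the path?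

Energies are given in electronic energy at B3LYP-D3(BJ)/def2-SVP in the gas phase, unless something else is named, and a barrier is counted from the minimum at the reactant end of the path. The optimisation itself leads to a barrier of 96.3 kcal/mol in electronic energy above the minimum at the reactant end of the path at B3LYP-D3(BJ)/def2-SVP in the gas phase. The first of the single points comes to a barrier of 97.2 kcal/mol in electronic energy above the minimum at the reactant end of the path at B3LYP/def2-SVP//B3LYP-D3(BJ)/def2-SVP in the gas phase. The second single point delivers a barrier of 92.3 kcal/mol in electronic energy above the minimum at the reactant end of the path at M06-2X/def2-TZVP//B3LYP-D3(BJ)/def2-SVP in the gas phase. The third gives a barrier of 90.4 kcal/mol in electronic energy above the minimum at the reactant end of the path at ωB97M-V/def2-TZVP//B3LYP-D3(BJ)/def2-SVP in the gas phase.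

Now the two ends of the path. The optimisation leads to a reaction energy of 34.3 kcal/mol in electronic energy between the minima at the two ends of the path at B3LYP-D3(BJ)/def2-SVP in the gas phase. The first single point comes to a reaction energy of 34.3 kcal/mol in electronic energy between the minima at the two ends of the path at B3LYP/def2-SVP//B3LYP-D3(BJ)/def2-SVP in the gas phase. The second delivers a reaction energy of 28.1 kcal/mol in electronic energy between the minima at the two ends of the path at M06-2X/def2-TZVP//B3LYP-D3(BJ)/def2-SVP in the gas phase. The third gives a reaction energy of 29.1 kcal/mol in electronic energy between the minima at the two ends of the path at ωB97M-V/def2-TZVP//B3LYP-D3(BJ)/def2-SVP in the gas phase.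

The barriers can now be set against the one from the optimisation, one level at a time. To begin with, in electronic energy in the gas phase, the change from B3LYP-D3(BJ)/def2-SVP to B3LYP/def2-SVP//B3LYP-D3(BJ)/def2-SVP moves the barrier, counted from the minimum at the reactant end of the path, by 0.9 kcal/mol, which counts as about the same. Next, in electronic energy in the gas phase, the change from B3LYP-D3(BJ)/def2-SVP to M06-2X/def2-TZVP//B3LYP-D3(BJ)/def2-SVP lowers the barrier, counted from the minimum at the reactant end of the path, by 4.0 kcal/mol. Finally, in electronic energy in the gas phase, the change from B3LYP-D3(BJ)/def2-SVP to ωB97M-V/def2-TZVP//B3LYP-D3(BJ)/def2-SVP lowers the barrier, counted from the minimum at the reactant end of the path, by 5.9 kcal/mol.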